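`N#Cc1cccc(C[S:4][O:9][CH2:1][C:8]#[CH:6])c1`

Five atoms, S4, O9, C1, C8 and C6, make up the ring in which the bonds change in `N#Cc1cccc(C[S:4][O:9][CH2:1][C:8]#[CH:6])c1>>N#Cc1cccc(C[S@@:4]([CH:6]=[C:8]=[CH2:1])=[O:9])c1`. In the starting material S4 and O9 are joined by a single bond. On the sulfur side stands a benzyl group: S4 holds a methylene carbon attached to a benzene ring, and that ring carries a cyano group in the meta position to the methylene. On the oxygen side stands a three-carbon alkyne chain: O9 holds the methylene carbon C1, C1 holds C8, and C8 is tied by a triple bond to the end carbon C6. The chain has no substituent beyond its hydrogens, two on C1 and one on C6. In the step as drawn, the new bond C6-S4 forms at the alkyne end of the chain, and C1-O9 breaks at the oxygen end. O9-S4 rises to a double bond, C8-C1 rises to a double bond, and the triple bond C6-C8 becomes a double bond. The product is a sulfoxide: S4 now bears a doubly bonded O9 and the allene C6, C8, C1, which ends in a terminal methylene at C1, and S4 is drawn as a stereocentre.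

Of this reaction's class 38 reactions are computed by us and summarised on a card (the numbers of one class's reactions, counted together); each is, as drawn, a [2,3]-sigmatropic rearrangement of a propargylic sulfenate to an allenyl sulfoxide; without exception they start from a prop-2-ynyl sulfenate whose sulfur stands on a CH2 group. Energies are electronic energies at ωB97M-V/def2-TZVP//B3LYP-D3(BJ)/def2-SVP in the gas phase; a barrier counts from the minimum at the reactant end of the path. On the card the middle eight tenths of the barriers run from 22.3 kcal/mol to 24.0 kcal/mol, around a median of 23.1 kcal/mol. With each member left out in turn, the median of the others misses its barrier by 0.5 kcal/mol on the mean and comes within two kcal/mol for 100% of them. For this reaction the estimate, the median of the other members, is 23.1 kcal/mol. This reaction's own calculation finds a barrier of 23.4 kcal/mol. Against the card's middle eight tenths this barrier lies inside the span. At 0.3 kcal/mol too low, the estimate's miss is smaller than the card's mean error of 0.5 kcal/mol. At the saddle point, C6-S4 spans 2.27 Å to 2.37 Å over the card's middle eight tenths, is estimated at 2.31 Å and calculated at 2.37 Å; C1-O9 spans 1.83 Å to 1.94 Å over the card's middle eight tenths, is estimated at 1.87 Å and calculated at 1.87 Å.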